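The forecaster could see the drawn structures, the list of bonds that change, the level of theory and the medium; it could see no energy, no optimised geometry and no bond order. The reactant `NC(=O)[C@H:9]1[N+:7]([CH2-:2])=[N:8][CH2:4][CH2:1]1` is a five-membered ring made of C9, N7, N8, C4 and C1. N7 carries a formal positive charge and bears an exocyclic methylene carbon, C2, with a formal negative charge. N7 is drawn with a double bond to N8. C9 bears the primary amide group. The products are `[N:8]([N:7]=[CH2:2])=[CH2:4]` and `NC(=O)[CH:9]=[CH2:1]`. To get from one side to the other, C9-N7 breaks and C1-C4 breaks, and the ring falls into two neutral fragments. In the drawings C2-N7 rises to a double bond, N7-N8 drops to a single bond, C4-N8 rises to a double bond, and C9-C1 rises to a double bond next to the amide carbonyl group.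

The forecaster reasoned that both ring bonds would open in one reorganisation of electrons around the ring. It reasoned that the lone pair on C2 would fold into a double bond to N7 as the ring opens at C9. The forecaster thought that the ylide was already primed to release its separated charge, and that two neutral, conjugated products would give a good thermodynamic push. The barrier was therefore expected to be moderate, and the transition state was expected to sit midway along the path. On the geometry, the forecaster argued that the amide carbonyl group could take up negative character left on C9. It expected C9-N7 to be the longer of the two breaking bonds at the transition state, with C1-C4 still partly bonded. The forecaster reasoned that neither distance should be extreme, since the two cleavages would belong to one event.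

The geometry comes before the energies. At the start the optimised ring has C9-N7 measuring 1.50 Å at the reactant end of the path and C1-C4 measuring 1.54 Å. At the saddle point the bond between the amide-bearing carbon and the charged nitrogen is stretched, with C9-N7 measuring 2.23 Å at the transition state. For this distance, the forecast of 2.25 Å for C9-N7 came out 0.02 Å too long, which counts as a hit. The carbon-carbon bond on the other side of the ring appears with C1-C4 measuring 2.05 Å. The forecast of 2.10 Å for C1-C4 came out 0.05 Å too long, which counts as a hit.

Distances alone do not say how much bonding is left, and a second measure is needed; the bond orders are of Wiberg's kind, in the IAO basis and the charges are IAO charges, at B3LYP-D3(BJ)/def2-SVP. The two opening bonds are found with a bond order of 0.26 for C9-N7 at the transition state and a bond order of 0.47 for C1-C4. The three bonds that take up the released electrons show a bond order of 1.78 for C2-N7, a bond order of 1.46 for C9-C1 and a bond order of 1.43 for C4-N8. Expressed as progress, C9-N7 stands at 71% of its change in bond order, whereas C1-C4 stands at 52% of its change in bond order. The calculation also assigns a synchronicity of 0.85 at the transition state, and the path has a single stage. Over both cleavages, the two breaking bonds have made 62% of their change in bond order on average at the transition state. As to where the saddle point lies on the path, the blind forecast that the transition state would be central does not hold: this is a late transition state.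

The atomic charges are the next quantity to look at. N7 goes from a charge of 0.15 e on N7 at the reactant end of the path to a charge of 0.01 e on N7 at the transition state. C9 goes from a charge of -0.07 e on C9 at the reactant end of the path to a charge of -0.15 e on C9 at the transition state.

The energies remain, and their convention has to be fixed: what follows is electronic energy at M06-2X/def2-TZVP on geometries from B3LYP-D3(BJ)/def2-SVP in the gas phase wherever nothing else is named, with each barrier counted from the minimum at the reactant end of the path. Between the ring and the pair of fragments the calculation finds a reaction energy in electronic energy between the minima at the two ends of the path at M06-2X/def2-TZVP//B3LYP-D3(BJ)/def2-SVP in the gas phase that comes to 14.1 kcal/mol. The step is uphill in electronic energy, so the forecast of a good thermodynamic push does not hold at this level. The height of the saddle point was evaluated with three functionals on one set of structures. The functional used for the geometries yields a 32.5 kcal/mol barrier in electronic energy above the minimum at the reactant end of the path at B3LYP-D3(BJ)/def2-SVP in the gas phase. A second evaluation returns a 39.0 kcal/mol barrier in electronic energy above the minimum at the reactant end of the path at ωB97M-V/def2-TZVP//B3LYP-D3(BJ)/def2-SVP in the gas phase. The third evaluation comes to a 37.9 kcal/mol barrier in electronic energy above the minimum at the reactant end of the path at M06-2X/def2-TZVP//B3LYP-D3(BJ)/def2-SVP in the gas phase. Against this value, the blind forecast of 24.0 kcal/mol for the barrier in electronic energy above the minimum at the reactant end of the path at M06-2X/def2-TZVP//B3LYP-D3(BJ)/def2-SVP in the gas phase came out 13.9 kcal/mol too low.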